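How does `C[c:8]1[n:2][cH:5][cH:10][n:11][n:3]1` combine with `[CH2:6]=[CH:9]OC(=O)OC` to give `COC(=O)O[C@H]1C[C@H]2C=N[C@]1(C)N=N2`, and how high is the climb?

Let us start with what the drawings show. The reactant `C[c:8]1[n:2][cH:5][cH:10][n:11][n:3]1` is a six-membered ring of three nitrogens and three carbons. In it, C8 carries the methyl group and stands between N2 and N3, while C10 carries a hydrogen and stands between C5 and N11. C8 and C10 lie opposite each other across the ring. In `[CH2:6]=[CH:9]OC(=O)OC`, C9 carries the oxygen of the carbonate group, and C6 is the bare methylene end.

Two bonds form, C8-C9 and C10-C6, so C9 and C6 end up as a two-carbon bridge across the old ring. In the product, N3-N11 rises to a double bond, and N2-C5 rises to a double bond. C8-N3, N11-C10, C8-N2 and C5-C10 each drop to a single bond, and C9-C6 drops to a single bond as well.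

From the structures alone, one would expect the ring to act as a diene across C8 and C10, with the alkene as the two-atom partner. The forecaster reasoned that the oxygen on C9 would push electron density onto C6. It concluded that C10-C6 would therefore change before C8-C9. The methyl group should also shield C8 and delay closure there. The forecaster argued that the carbonate oxygen would be too weak a donor to hold a free cation, so the path should run in one stage. It expected a central transition state. The forecaster judged that the weak donor and the methyl group on C8 would both push the barrier up.

Now for the path itself, and a word on the scale. What follows is electronic energy at B3LYP-D3(BJ)/def2-SVP in the gas phase wherever nothing else is named, with each barrier counted from the complex of the two partners. The charges are IAO charges and the bond orders are of Wiberg's kind, in the IAO basis.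

On the way up, the two carbon-carbon contacts are what to watch. At 27% of the stretch of the path in which the bonds change the electronic energy at B3LYP-D3(BJ)/def2-SVP in the gas phase is 19.2 kcal/mol above the complex of the two partners, with C8-C9 at 2.44 Å (bond order 0.12), C10-C6 at 2.30 Å (0.17).

The next place to look is the top of the climb, where the transition state comes at 54% of the stretch of the path in which the bonds change. The blind forecast that the transition state would be central holds: judged by how far the bond changes have come, the transition state is central.

The height of that top comes out as a barrier of 26.7 kcal/mol in electronic energy above the complex of the two partners at B3LYP-D3(BJ)/def2-SVP in the gas phase. Right beside it stands a barrier of 28.0 kcal/mol in electronic energy above the complex of the two partners at ωB97M-V/def2-TZVP//B3LYP-D3(BJ)/def2-SVP in the gas phase. Set against the climb, the blind forecast of 25.0 kcal/mol for the barrier in electronic energy above the complex of the two partners at B3LYP-D3(BJ)/def2-SVP in the gas phase came out 1.7 kcal/mol too low, which counts as a hit.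

On the far side of the top, the same two contacts are worth another look. At 75% of the stretch of the path in which the bonds change the electronic energy at B3LYP-D3(BJ)/def2-SVP in the gas phase is 18.7 kcal/mol above the complex of the two partners, with C8-C9 at 2.00 Å (bond order 0.62), C10-C6 at 1.78 Å (0.77).

Taking the path as a whole, the blind forecast that the path would run in one stage holds: along the path the bonds change in one stage.

And what of the sequence of C8-C9 and C10-C6? The forecast that C10-C6 would change before C8-C9 along the path has the numbers leaning in its favour: they put C10-C6 ahead, though not by enough on every measure for a firm call.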